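At the reactant end of the path, before any bond has started to change, the molecule is one open chain of carbon atoms, with a ketene at one end and a cyclopentyl group at the other. The step as drawn is `O=[C:9]=[CH:7]/[CH:1]=[CH:4]\[CH:3]=[CH:6]\C1CCCC1>>O=[C:9]1[CH:7]=[CH:1][CH:4]=[CH:3][C@H:6]1C1CCCC1`. The step drawn here, read from left to right, is a six-electron ring closure of a dienylketene to a cyclohexa-2,4-dienone.

Read along the chain, the reactant begins with the oxygen, doubly bonded to C9, and C9 is doubly bonded to C7. C9 is thus the ketene carbon that bears the oxygen, and it carries no hydrogen. C7 is singly bonded to C1. C1 and C4 share a double bond, C4 and C3 a single bond, and C3 and C6 a second double bond. Each of C7, C1, C4, C3 and C6 bears one hydrogen. As drawn, C7 and C3 stand cis across the C1-C4 double bond, and C4 and the cyclopentyl group stand trans across the C3-C6 double bond.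

The two ends of this chain of six carbons are C9 and C6, and the new bond joins them. C9-C6 forms and closes the ring. No bond breaks, and no hydrogen moves. The other five bonds on the list change their order. C9-C7 drops to a single bond, C1-C4 drops to a single bond, and C3-C6 drops to a single bond. C7-C1 rises to a double bond, and C4-C3 rises to a double bond. The carbon-oxygen double bond stands in both structures.

At the reacting atoms, the one carbon substituent is the cyclopentyl group on C6, attached through a ring carbon that bears one hydrogen. C6 is thus one end of the forming bond and carries this group as well as its hydrogen. C9, at the other end, bears the oxygen. C7, next to C9, and C3, next to C6, bear hydrogen alone, as do C1 and C4.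

The product is a six-membered cyclic ketone. In it, C9 is the carbonyl carbon, flanked by C7 and C6. The C7-C1 and C4-C3 double bonds are joined through the C1-C4 single bond. C6 now bears hydrogen, the cyclopentyl group, C3 and C9, four different groups, and it is drawn as a single configuration.

A bond's progress is the share made of its change in Wiberg bond order from end to end of the path; the energies, electronic, in the gas phase, at B3LYP-D3(BJ)/def2-SVP, count from the minimum at the reactant end of the path. 5.4 kcal/mol up to the saddle point, -28.7 kcal/mol from end to end of the path. The saddle point has C9-C6 at 2.22 Å (bond order 0.27). 26%: so far the forming bond has come at the saddle point; over 94 steps of the class, computed alike, the median is 28%, and the middle eight tenths run from 25% to 29%: this step lies at the lower edge of that span, within a point of its end. These steps split at their median reaction energy, -28.2 kcal/mol: the more downhill half has its saddle points at a median of 27%, the other half at 28%: within a point of each other: in this class the two halves do not part; this step is of the more downhill half. From class to class: of the 87 classes computed alike, the third whose median reaction energies are the most downhill (-107.9 kcal/mol to -31.5 kcal/mol) has its classes' saddle points at a median of 27%, the middle third 39%, the third at the uphill end (-9.5 kcal/mol to +39.7 kcal/mol) 51%; this step's class, at -28.2 kcal/mol, is of the middle third; for related steps textbooks know this direction, the more downhill the earlier the saddle point, as the Hammond postulate. A next step of this step's class has 3 points to allow for around the class's median: eight of ten or more of its steps keep within that.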